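Look first at what sits around the reacting atoms in the 3,5-difluorophenyl member, drawn as `[CH3:9][OH:8].Fc1cc(F)cc([C:4](C(F)F)=[O:5])c1>>[CH2:9]=[O:8].Fc1cc(F)cc([C@@H:4](C(F)F)[OH:5])c1`. The carbonyl carbon C4 carries a difluoromethyl group and an aryl ring, and O5 is double-bonded to it. On the other molecule, `[CH3:9][OH:8]`, C9 holds H9 and O8 holds H8.

What has to happen? H9-C4 forms and H8-O5 forms, while H9-C9 breaks and O8-H8 breaks. C9-O8 rises to a double bond and C4-O5 drops to a single bond. You end with `C=O` and the alcohol `O[C@@H](c1cc(F)cc(F)c1)C(F)F`. All four members share these changes.

So what differs? Only the aryl group on C4. In `[O:5]=[C:4](c1cc(F)cc(F)c1)C(F)F` two fluorines stand meta to the ring carbon bonded to C4. In `O=C(c1cccc(C(F)(F)F)c1)C(F)F` a trifluoromethyl group takes a meta place, and in `COc1cccc(C(=O)C(F)F)c1` a methoxy group does the same. In `COC(=O)c1ccc(C(=O)C(F)F)cc1` the ester group stands para. That gives you three members substituted meta and one substituted para.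

What would you expect from the drawings alone? The forecaster reasoned that delivery of H9 to C4 would place negative charge on O5 and the ring. It reasoned that a more electrophilic C4 would mean a lower barrier. The forecaster argued that the two meta fluorines would add up their withdrawal and give the lowest barrier. The para ester group was expected to come next through its conjugation with that charge, but that premise is mistaken: delivery of H9 saturates C4, so a charge on O5 cannot delocalise into the ring or the ester. The single trifluoromethyl group was expected close behind the ester. The meta methoxy group should withdraw only mildly and leave the highest barrier.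

Now for the energies. Energies are given in electronic energy at ωB97M-V/def2-TZVP//B3LYP-D3(BJ)/def2-SVP in the gas phase, unless something else is named, and a barrier is counted from the separated molecules.

How high are the barriers? The blind forecast that the barriers would rise in the order the 3,5-difluorophenyl member, the 4-(methoxycarbonyl)phenyl member, the 3-(trifluoromethyl)phenyl member and the 3-methoxyphenyl member stays open: the calculation does not settle it: in rising order of the barrier in electronic energy above the separated molecules at ωB97M-V/def2-TZVP//B3LYP-D3(BJ)/def2-SVP in the gas phase: the 3,5-difluorophenyl member, 30.4 kcal/mol, and the 3-(trifluoromethyl)phenyl member, 30.6 kcal/mol, and the 4-(methoxycarbonyl)phenyl member, 30.6 kcal/mol, and the 3-methoxyphenyl member, 31.3 kcal/mol, about the same. The calculation leaves a range of 0.9 kcal/mol between the lowest and the highest value of the barrier in electronic energy above the separated molecules at ωB97M-V/def2-TZVP//B3LYP-D3(BJ)/def2-SVP in the gas phase in the series.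

Which other quantity changes from member to member along with the barrier? Start with the reaction energy. In rising order of the reaction energy in electronic energy between the separate, relaxed molecules of the two sides at ωB97M-V/def2-TZVP//B3LYP-D3(BJ)/def2-SVP in the gas phase: the 3,5-difluorophenyl member, 1.9 kcal/mol, and the 3-(trifluoromethyl)phenyl member, 2.2 kcal/mol, and the 4-(methoxycarbonyl)phenyl member, 2.3 kcal/mol, about the same; the 3-methoxyphenyl member, 3.5 kcal/mol.

Next, where do the bonds stand at the saddle point? You need one convention for that: by bond order is meant the Wiberg bond order in the IAO basis, by charge the IAO charge, at B3LYP-D3(BJ)/def2-SVP. The transition state is central in all four members. Take the fluorinated rings: at the transition state of the 3,5-difluorophenyl member, H9-C4, H8-O5, H9-C9 and O8-H8 are about equally far along, and at the transition state of the 3-(trifluoromethyl)phenyl member, H9-C4, H8-O5, H9-C9 and O8-H8 are about equally far along.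

Now the methoxy ring, bond by bond: H8-O5 stands at 56% of its change in bond order at the transition state of the 3-methoxyphenyl member, and O8-H8 stands at 55% of its change in bond order. Even so, at the transition state of the 3-methoxyphenyl member, H8-O5 and O8-H8 are about equally far along. For the ester ring, at the transition state of the 4-(methoxycarbonyl)phenyl member, H8-O5 and O8-H8 are about equally far along.

And the distance of the proton from the oxygen it leaves? The optimised structures have O8-H8 measuring 1.20 Å at the transition state of the 3,5-difluorophenyl member and O8-H8 measuring 1.21 Å at the transition state of the 3-(trifluoromethyl)phenyl member. The other two have O8-H8 measuring 1.21 Å at the transition state of the 4-(methoxycarbonyl)phenyl member and O8-H8 measuring 1.23 Å at the transition state of the 3-methoxyphenyl member.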